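What the forecaster had to work with: the two structures, the bonds that change, the level, the medium and the questions asked. It saw no number of the calculation, so no energy, no length and no bond order.

Here is the step as drawn: `CC[C:7]#[N+:1][CH2-:5].c1ccc([C:9]#[CH:8])nc1>>CC[C:7]1=[N:1][CH2:5][C:9](c2ccccn2)=[CH:8]1`.

The step drawn here, read from left to right, is a 1,3-dipolar cycloaddition of a nitrile ylide to an alkyne.

Partner A is `[CH2-:5][N+:1]#[C:7]CC`, which bears N1, C5 and C7, and partner B is `[CH:8]#[C:9]c1ccccn1`, which bears C8 and C9.

Reading the drawing: N1 sits between C5 and C7, C5 is the methylene end, and C7 carries the ethyl group. On the other molecule, C9 carries the pyridine ring and C8 is the bare alkyne end. Two bonds form, C7-C8 and C5-C9. The product has a five-membered ring with one nitrogen in it, and the pyridine ring stays on as a substituent.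

Now the forecast. The forecaster expected the filled orbital of partner A to work on the empty orbital of partner B. It reasoned that the pyridine ring on C9 would make C8 the stronger electrophilic site. The forecaster judged that pairing C5 with C9 would give a weaker polar match than the opposite orientation (probably a mistake, since the more nucleophilic end of a simple nitrile ylide is usually the nitrile carbon, here C7), and that this would push the barrier up somewhat. It also expected partner A to bend readily, so the free-energy barrier should come mainly from the cost of bringing two molecules together. The forecaster pictured partner A bending at C7, and it expected C7-C8 to be the shorter of the two forming contacts. Long forming bonds, an alkyne only slightly bent and an exothermic ring closure should mean an early transition state.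

On to the calculation.

The setting, unless another is named: free energy (low modes after Grimme, 1 atm), ωB97M-V/def2-TZVP//B3LYP-D3(BJ)/def2-SVP, the gas phase, with a barrier measured from the separated molecules.

For the climb, the calculation gives a barrier of 18.8 kcal/mol in free energy (low modes after Grimme, 1 atm) above the separated molecules at ωB97M-V/def2-TZVP//B3LYP-D3(BJ)/def2-SVP in the gas phase.

The blind forecast of 17.0 kcal/mol for the barrier in free energy (low modes after Grimme, 1 atm) above the separated molecules at ωB97M-V/def2-TZVP//B3LYP-D3(BJ)/def2-SVP in the gas phase turned out 1.8 kcal/mol too low, which counts as a hit.

Next, the geometry of the saddle point. The optimised structure has a C7-C8 distance of 2.35 Å at the transition state.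

The forecast of 2.30 Å for C7-C8 turned out 0.05 Å too short, which counts as a hit.

The second forming bond comes in with a C5-C9 distance of 2.67 Å.

The forecast of 2.60 Å for C5-C9 turned out 0.07 Å too short, which counts as a hit.

For scale, the path ends with a C7-C8 distance of 1.47 Å at the product end of the path and a C5-C9 distance of 1.51 Å.

Over the whole step, the computed balance is a reaction energy that comes to -80.9 kcal/mol in free energy (low modes after Grimme, 1 atm) between the separate, relaxed molecules of the two sides at ωB97M-V/def2-TZVP//B3LYP-D3(BJ)/def2-SVP in the gas phase.

What does it cost to reshape the partners? Reaching the saddle point takes 7.4 kcal/mol of electronic energy to distort partner A into its transition-state shape at B3LYP-D3(BJ)/def2-SVP in the gas phase.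

The alkyne side needs 5.0 kcal/mol of electronic energy to distort partner B into its transition-state shape at B3LYP-D3(BJ)/def2-SVP in the gas phase.

Against that stands an electronic interaction energy of -10.6 kcal/mol between the two distorted partners at the transition state at B3LYP-D3(BJ)/def2-SVP in the gas phase.

The frontier orbitals come next, with the HOMO of partner A at -5.3 eV at B3LYP-D3(BJ)/def2-SVP and the LUMO of partner B at -1.5 eV at B3LYP-D3(BJ)/def2-SVP.

The gap from the HOMO of partner A to the LUMO of partner B at B3LYP-D3(BJ)/def2-SVP, 3.8 eV, is smaller than the gap from the HOMO of partner B to the LUMO of partner A at B3LYP-D3(BJ)/def2-SVP, 6.8 eV.

Last come charges and bond orders. Bond orders are Wiberg bond orders in the IAO basis and charges are IAO charges, at B3LYP-D3(BJ)/def2-SVP.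

On charge flow, partner A has given up 0.17 e of charge at the transition state, and partner B has taken up 0.17 e of charge at the transition state.

The forming bonds carry a bond order of 0.24 for C7-C8 at the transition state and a bond order of 0.14 for C5-C9.

Among the bonds the partners bring with them, the saddle point has a bond order of 2.59 for C8-C9 and a bond order of 1.52 for C5-N1.

How far has the step come? C7-C8 has covered 21% of the way to its product bond order, and C5-C9 has covered 13% of the way to its product bond order.

On average the two forming bonds stand at 17% of their change in bond order.

The blind forecast that the transition state would be early holds: this is an early transition state.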